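Which bonds have to be made and broken between the named atoms of `C[S@:7]([CH2:1][CH3:6])=[N:2]C(=O)OC1CC1>>[CH2:6]=[CH2:1].C[S:7][NH:2]C(=O)OC1CC1`? The step drawn here, read from left to right, is a syn elimination of a sulfilimine over five centres, the nitrogen taking the beta hydrogen, giving an alkene and a sulfenamide. H6-N2 is the new bond on the product side; H6-C6 and C1-S7 are gone.

What is the reactant, atom by atom? In `[CH3:6][CH2:1][S@@:7](C)=[N:2]C(=O)OC1CC1`, S7 bears a methyl group, an ethyl group and, by a drawn double bond, N2. Within the ethyl group, C1 is the methylene carbon on S7, and C6 is the methyl end that carries H6. N2 bears a carbonyl carbon, and the single-bonded oxygen on that carbon carries a three-membered ring. S7 is drawn with a defined configuration.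

What stands on the product side? One molecule is ethene, `[CH2:6]=[CH2:1]`, made of C6 and C1. C6-C1, a single bond in the ethyl group, rises to a double bond.

The other molecule is the sulfenamide `C[S:7][NH:2]C(=O)OC1CC1`. Here S7 has two neighbours, the methyl carbon and N2, and the sulfur-nitrogen link is drawn single. N2 has three neighbours: S7, the former H6 and the carbonyl carbon. S7 carries no marked configuration on this side.

The comparison is of electronic energies in the gas phase; the two levels differ in how the energy is computed, not in the structures: the geometries are those of B3LYP-D3(BJ)/def2-SVP; reaction energies are differences between the separate, relaxed molecules of the two sides. The reaction energy of this step is -6.0 kcal/mol at B3LYP-D3(BJ)/def2-SVP, -1.7 kcal/mol at ωB97M-V/def2-TZVP; the shift is +4.3 kcal/mol. Over 95 counted steps of this class, the shift has a median of +4.6 kcal/mol, eight of ten from +3.8 kcal/mol to +5.8 kcal/mol; among those counted, this step lies inside that span. For a further step in this class, the estimate of the reaction energy at ωB97M-V/def2-TZVP is the value at B3LYP-D3(BJ)/def2-SVP plus 4.6 kcal/mol, allowing 1.2 kcal/mol (how far that span reaches from its median); such a margin covers the move from one level to the other and says nothing of the error left at the second. Worked on this step, -6.0 kcal/mol plus 4.6 kcal/mol makes -1.4 kcal/mol, where ωB97M-V/def2-TZVP gives -1.7 kcal/mol, a gap of 0.3 kcal/mol, inside the margin; taken over unchanged, the value at B3LYP-D3(BJ)/def2-SVP would lie 4.3 kcal/mol from the one at ωB97M-V/def2-TZVP.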